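`Clc1ccc([C:4]#[N+:2][S-:9])cc1.C[Se][CH:3]=[CH2:5]>>C[Se][C@@H:3]1[C:4](c2ccc(Cl)cc2)=[N:2][S:9][CH2:5]1`

`COC(=O)C[C:4]#[N+:2][S-:9].C[Se][CH:3]=[CH2:5]>>COC(=O)C[C:4]1=[N:2][S:9][CH2:5][C@H:3]1[Se]C`

Read from left to right, both reactions drawn here are of one class: each is a 1,3-dipolar cycloaddition of a nitrile sulfide to an alkene.

Both reactions start from the same alkene, whose C3 carries a selenium atom bearing a methyl group and whose C5 is a terminal methylene end. Both also share the reacting chain of the nitrile sulfide: C4 is triply bonded to N2, which bears a formal positive charge, and N2 is bonded to S9, which bears a formal negative charge. Two bonds form in each reaction, C4-C3 and S9-C5, and none breaks outright. C4-N2 drops to a double bond, and C3-C5 drops to a single bond. The one group that is changed stands on C4, an atom of the new C4-C3 bond. In the 4-chlorophenyl member it is a benzene ring with a chlorine atom para to C4. In the (methoxycarbonyl)methyl member it is a methylene carbon joined to C4 and carrying a methyl ester group. Each product holds a five-membered ring made of three carbons, one nitrogen and one sulfur. The ring runs C3, C4, N2, S9, C5 and back to C3. C3 keeps the selenium substituent and is a stereocentre, and C4 keeps the varied group.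

All barriers here are electronic energies in the gas phase; no structure is optimised anew for either level: the geometries are those of B3LYP-D3(BJ)/def2-SVP; a barrier means, for both members, the height above the separated molecules; at 1.0 kcal/mol or less a gap counts as too close to call.

At B3LYP/def2-SVP the barrier is 16.0 kcal/mol for the 4-chlorophenyl member and 13.2 kcal/mol for the (methoxycarbonyl)methyl member: the (methoxycarbonyl)methyl member has the lower barrier, by 2.8 kcal/mol.

For the 4-chlorophenyl member the barrier at B3LYP-D3(BJ)/def2-SVP is 4.3 kcal/mol, for the (methoxycarbonyl)methyl member it is 2.0 kcal/mol; the gap is 2.3 kcal/mol, and the lower barrier is the (methoxycarbonyl)methyl member's.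

Between B3LYP/def2-SVP and B3LYP-D3(BJ)/def2-SVP the two barriers move by -11.7 kcal/mol (the 4-chlorophenyl member) and -11.2 kcal/mol (the (methoxycarbonyl)methyl member): the gap (the (methoxycarbonyl)methyl member's barrier less the 4-chlorophenyl member's) goes from -2.8 kcal/mol to -2.3 kcal/mol and so moves by 0.5 kcal/mol.

Across 522 counted pairs of 364 reactions in this class, the median size of a barrier's move is 9.3 kcal/mol, that of a gap's move 0.6 kcal/mol; 1.8 kcal/mol or less is the move of eight gaps in ten; 317 of the pairs have a gap that is called at B3LYP/def2-SVP: at B3LYP-D3(BJ)/def2-SVP the order is kept in 227 of these, turned round in 8 and too close to call in 82; this pair is among those counted.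

Should a further pair of this class come up, the gap at B3LYP-D3(BJ)/def2-SVP is usually found within 1.8 kcal/mol of the gap at B3LYP/def2-SVP; a single barrier is another matter: its median move, 9.3 kcal/mol, is at least twice the gap's, 0.6 kcal/mol; what is counted is what the change of level does to a pair's gap, not the error of either level.

With 0.5 kcal/mol, the move of this pair's gap lies within the allowance of 1.8 kcal/mol; the order of the two holds, with the (methoxycarbonyl)methyl member the lower at B3LYP/def2-SVP as at B3LYP-D3(BJ)/def2-SVP.

How often such an estimate holds was counted on some computed cases of the class; for further cases it may hold less often.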